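Look first at what hangs on the reacting atoms in `C[C:3](=[O:2])[C:9]1(N)[NH:6][C:4]1(C)C`. You have a three-membered ring made of C9, N6 and C4. C9 carries an amino group and an acetyl group, whose carbonyl carbon is C3 and whose oxygen is O2. C4 carries two methyl groups. N6 carries the hydrogen H6.

Now set the product `C/[C:3]([OH:2])=[C:9](\N)[N:6]=[C:4](C)C` beside it. Which bonds differ? The ring bond C9-C4 breaks. N6-H6 breaks, and O2-H6 forms. C4-N6 rises to a double bond, C9-C3 rises to a double bond, and C3-O2 drops to a single bond. Count the atoms involved: O2, C3, C9, C4, N6 and H6, a ring of six reacting atoms.

What would you guess from the drawing alone? A forecaster who saw only the structures reasoned that the ring bond should be the weak point. It reasoned that charge building up on C9 could spread onto the carbonyl oxygen and, mistakenly, that this charge could be supported by the amino lone pair, which is a donor and does not stabilise a neighbouring negative charge. It thought that the two methyl groups should stabilise an iminium-like centre at C4. With the opening of the small ring added, the forecaster expected the ring bond to be stretched close to broken at the saddle point, with the bond from nitrogen to hydrogen only a little elongated. The hydrogen shift was thought to be an easy motion toward an oxygen that should by then be enolate-like. The forecaster concluded that the barrier should lie under that of an ordinary retro-ene step.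

How long are the three bonds at the saddle point? The calculation gives lengths of 1.07 Å for O2-H6 and 1.63 Å for N6-H6 and 1.78 Å for C9-C4 at the transition state. On the ring bond: the forecast of 2.05 Å for C9-C4 is 0.27 Å longer than the calculated value. On the bond from nitrogen to hydrogen: the forecast of 1.15 Å for N6-H6 is 0.48 Å shorter than the calculated value.

How far has each bond come? A word on terms is needed here: by bond order is meant the Wiberg bond order in the IAO basis, by charge the IAO charge, at B3LYP-D3(BJ)/def2-SVP on the data set's geometries. For the hydrogen the calculation finds that N6-H6 has made 77% of its change in bond order at the transition state, and O2-H6 has made 76% of its change in bond order. For the ring bond, C9-C4 has made 45% of its change in bond order. On these two breaking bonds: the blind forecast that C9-C4 would be further along than N6-H6 at the transition state does not hold: N6-H6 is further along than C9-C4 at the transition state. You can read the same thing from the bond orders themselves: the bond order of C9-C4 at the transition state, 0.49, is larger than that of N6-H6, 0.26.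

What of the three bonds that only change their order? The calculation gives a C4-N6 bond order of 1.18 at the transition state, a C9-C3 bond order of 1.31 and a C3-O2 bond order of 1.25. And where does the charge sit around the moving hydrogen? The calculation gives H6 with a charge of 0.31 e, between N6 with a charge of -0.53 e and O2 with a charge of -0.44 e.

Which side does this picture look like? The calculation finds that on average the three forming and breaking bonds stand at 66% of their change in bond order, and the transition state is late.

Now you can ask how high it is, and for that you need a convention: unless something else is named, an energy here is an electronic energy at B3LYP-D3/TZVP in the gas phase, and a barrier is counted from the reactant as the data set optimised it on its own. The energies are the RGD1 data set's own, at B3LYP-D3/TZVP; the set assigned the saddle point to this reaction with a trained classifier and reports no path followed from it at a DFT level; bond orders and charges are ours, at B3LYP-D3(BJ)/def2-SVP on the data set's geometries. The calculation gives a barrier of 45.4 kcal/mol in electronic energy at B3LYP-D3/TZVP in the gas phase (above the reactant as the data set optimised it on its own). On that height: the blind forecast of 28.0 kcal/mol for the barrier in electronic energy at B3LYP-D3/TZVP in the gas phase (above the reactant as the data set optimised it on its own) lies 17.4 kcal/mol under the calculated value. How do the two sides compare? The calculation gives a -2.0 kcal/mol reaction energy in electronic energy at B3LYP-D3/TZVP in the gas phase (between the molecules of the two sides, each as the data set optimised it on its own). For the way back, the calculation gives a reverse barrier of 47.4 kcal/mol in electronic energy at B3LYP-D3/TZVP in the gas phase (above the product as the data set optimised it on its own).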